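`CC[n:5]1[n:2][c:9](C2CCC2)[o:1][c:4]1=O`

Start with what hangs on the ring: N5 carries an ethyl group, C9 a cyclobutyl group and C4 an exocyclic carbonyl oxygen, while N2 and O1 carry nothing beyond their ring bonds. The step as drawn: `CC[n:5]1[n:2][c:9](C2CCC2)[o:1][c:4]1=O>>CC[N-:5][N+:2]#[C:9]C1CCC1.O=[C:4]=[O:1]`. The step drawn here, read from left to right, is a loss of carbon dioxide from a 1,3,4-oxadiazol-2(3H)-one to a nitrile imine. On the left stands one molecule, a five-membered ring that runs N5, N2, C9, O1, C4 and closes on N5. On the right stand two molecules. One is an open chain: the ethyl group on N5, then N2, then C9 with the cyclobutyl group. The other is carbon dioxide, built from C4, O1 and the carbonyl oxygen. C9-O1 breaks and N5-C4 breaks, and these two breaks take C4 and O1 out of the ring. No bond joins a new pair of atoms. C4-O1 rises to a double bond, and C4 has two double bonds to oxygen on the right. C9-N2 is drawn as a triple bond in the open chain, where C9 has N2 and the cyclobutyl ring carbon as its only partners. N5 carries a formal negative charge there and N2 a formal positive charge; the ring on the left has no formal charges. A reaction energy is the difference between the separate, relaxed molecules of the two sides; one set of geometries, optimised at B3LYP-D3(BJ)/def2-SVP, serves both levels; the energies are electronic, in the gas phase. For this step the calculation gives a reaction energy of 50.6 kcal/mol at B3LYP-D3(BJ)/def2-SVP and of 54.1 kcal/mol at ωB97M-V/def2-TZVP; that is a shift of +3.5 kcal/mol. For this class (111 counted steps), shifts run from +3.3 kcal/mol to +4.9 kcal/mol in eight cases of ten, with a median of +4.0 kcal/mol; this step is among those counted and lies inside that span. On a further step of the class, its reaction energy at B3LYP-D3(BJ)/def2-SVP plus 4.0 kcal/mol stands for the one at ωB97M-V/def2-TZVP, give or take 0.9 kcal/mol, that span's farthest reach from its median; it is the shift's spread that the margin measures: how near either level comes to the true value is another matter. Worked on this step, 50.6 kcal/mol plus 4.0 kcal/mol makes 54.6 kcal/mol, where ωB97M-V/def2-TZVP gives 54.1 kcal/mol; the difference, 0.5 kcal/mol, is inside the margin.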